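Let us put the step on the board: `c1(c([cH:7][cH:4][c:9]2NC(=O)/C(=C\c3c(OC)cc[nH]3)c12)F)C#C[C@@H](NC)CO.[CH3:8]>>C(O)[C@@H](C#CC1C(=[CH:7][C@H:4]([CH3:8])[C:9]2NC(=O)/C(C2=1)=C\c1c(cc[nH]1)OC)F)NC`.

Seeing these structures, the forecaster thought that the six-membered ring would lose its aromatic character and that this should set a real electronic barrier. It reasoned that the new carbon-carbon sigma bond should make the step exothermic and the transition state early. The forecaster argued that attack at C4 would put the unpaired electron on C9, on C7 and on the ring carbon para to C4. It expected the lone pair of the ring nitrogen to help at C9 and the triple bond to take up spin from the para carbon. It also expected the exocyclic alkene and the carbonyl group to soften the loss of the ring's aromatic character. The forecaster judged that the fluorine would have only a small effect. From all this it expected an electronic barrier a little below that for methyl addition to plain benzene. It reasoned that joining two separate species would cost translational and rotational entropy on top of that. The forecaster expected the forming bond to be long at the transition state, and it reasoned that the stabilised radical would make that transition state slightly earlier than for benzene.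

Now we look at the drawing again. In the substrate, C4 carries one hydrogen and is bonded to C7 and C9, and C9 carries the ring nitrogen. In the product, C4 also carries the methyl group through the new bond C4-C8, and its bonds to C7 and C9 are drawn as single bonds.

What happens here is an attack of a small carbon radical at a carbon of a six-membered aromatic ring.

Before we write any energy on the board, we fix the convention: the zero is the separate molecules, in gas-phase free energy (Grimme's treatment of low modes, 1 atm and 298 K).

The coordinates and energies were produced by a neural network potential named OrbMol v2.

We begin the energies with a reaction energy of -7.0 kcal/mol between the separate, relaxed molecules of the two sides. How high is the saddle point? The step carries a 19.9 kcal/mol barrier, and the blind forecast of 14.5 kcal/mol for the barrier proved 5.4 kcal/mol too low. A single initial conformer stands behind the barrier.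

Now the geometry, and we take the ring bonds at C4 one at a time. The computation returns C4-C9 measuring 1.38 Å at the path's start, C4-C9 at 1.40 Å at the saddle point and C4-C9 at 1.49 Å at the product end. The neighbouring ring bond shows C7-C4 of length 1.39 Å at the start of the path, C7-C4 at 1.41 Å at the saddle and C7-C4 at 1.50 Å at the product end.

We turn to the methyl carbon, C8. The optimised structures give C4-C8 at 1.54 Å at the path's end. Beside that we write C4-C8 at 2.21 Å at the saddle, and the forecast of 2.31 Å for C4-C8 was 0.10 Å too long. The potential approximates ωB97M-V in def2-TZVPD. A shift fitted to DFT on steps of this kind raised the energy of the separated reactants by four tenths of a kcal/mol.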